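The two starting molecules are the ketene `CC[C:2](C)=[C:4]=O` and the aldehyde `CC(C)[CH:5]=[O:7]`. In the ketene, C2 carries an ethyl group and a methyl group and is doubly bonded to C4, and C4 is doubly bonded in turn to its oxygen. In the aldehyde, C5 carries an isopropyl group and a hydrogen and is doubly bonded to O7. Both paths make the same bonds: C2-C5 forms and C4-O7 forms. C2-C4 drops to a single bond, and C5-O7 drops to a single bond. Each product holds a four-membered lactone ring with one oxygen in it. The atoms C2, C4, O7 and C5 make up that ring. C4 keeps its own oxygen as the carbonyl group of the lactone, and O7 becomes the ring oxygen. C2 keeps the ethyl and methyl groups, and C5 keeps the isopropyl group and the hydrogen. The fork lies in the product alone, and each path goes by its name: the cis lactone `CC[C@:2]1(C)[C:4](=O)[O:7][C@@H:5]1C(C)C` and the trans lactone `CC[C@:2]1(C)[C:4](=O)[O:7][C@H:5]1C(C)C`. The two drawings differ at C5 and nowhere else.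

The forecaster reasoned that the two sides of C2 would differ, with the ethyl group projecting on one and the methyl group on the other. The forecaster expected that the isopropyl group on C5 would settle on the same side of the forming ring as the ethyl group on C2 in the cis path. On the trans path that group would sit over the methyl side and end opposite the ethyl group. The forecaster reasoned that the small ring would force the groups on C2 and C5 close together. The forecaster judged that the trans arrangement would keep the isopropyl group away from the larger of the two groups on C2. The forecaster expected that the trans lactone path would have the lower barrier, and that the contact between the isopropyl group and the ethyl group in the cis approach would make the difference.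

The energies come next: barriers are counted from the separated molecules; unless something else is named they are given in electronic energy, in the gas phase, at ωB97M-V/def2-TZVP//B3LYP-D3(BJ)/def2-SVP. The blind forecast that the trans lactone path would have the lower barrier does not hold: the barrier in electronic energy above the separated molecules at ωB97M-V/def2-TZVP//B3LYP-D3(BJ)/def2-SVP in the gas phase on the cis lactone path, 25.1 kcal/mol, and that on the trans lactone path, 25.1 kcal/mol, are about the same.

The geometry of each transition state is described by two distances, the one between C2 and C5 and the one between C4 and O7. The optimised structure on the cis lactone path has C2-C5 at 2.29 Å and C4-O7 at 1.87 Å at the transition state of the cis lactone path. The trans lactone path, for its part, shows C2-C5 at 2.35 Å and C4-O7 at 1.83 Å at the transition state of the trans lactone path.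

Side by side, the barrier in electronic energy above the separated molecules at ωB97M-V/def2-TZVP//B3LYP-D3(BJ)/def2-SVP in the gas phase of the trans lactone path and that of the cis lactone path lie 0.0 kcal/mol apart, which counts as about the same. The cis lactone path and the trans lactone path lie too close to name a winner.

What, then, distinguishes the two transition states? C5 is the atom at which the two products differ, and it is one end of the new carbon-carbon bond. That distance is the place to begin: C2-C5 at the transition state of the trans lactone path, 2.35 Å, is longer than that bond at the transition state of the cis lactone path, 2.29 Å. Next is the distance between C4 and O7, and here C4-O7 at the transition state of the trans lactone path, 1.83 Å, is shorter than that bond at the transition state of the cis lactone path, 1.87 Å.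

How far have the bonds come? For this question, the bond orders are of Wiberg's kind, in the IAO basis, at B3LYP-D3(BJ)/def2-SVP. Along the reaction coordinate, the transition state is early in both paths. Within the cis lactone structure, at the transition state of the cis lactone path, C4-O7 and C2-C5 are about equally far along. Across the pair, the two paths are about the same in the share of its change in bond order that C2-C5 has made and the share of its change in bond order that C4-O7 has made, all at the transition state.

From the starting pair to the two lactones, the reaction energy in electronic energy between the separate, relaxed molecules of the two sides at ωB97M-V/def2-TZVP//B3LYP-D3(BJ)/def2-SVP in the gas phase on the cis lactone path, -35.7 kcal/mol, and that on the trans lactone path, -36.2 kcal/mol, are about the same. The geometries carry a pair of barriers of their own as well: the barrier in electronic energy above the separated molecules at B3LYP-D3(BJ)/def2-SVP in the gas phase on the cis lactone path, 21.9 kcal/mol, and that on the trans lactone path, 21.7 kcal/mol, are about the same.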